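Let us put the whole step on the board and read it slowly: `CC(=O)[C:8]#[N+:9][N-:3]C.COC[C:7](C)=[CH2:2]>>COC[C@@:7]1(C)[C:8](C(C)=O)=[N:9][N:3](C)[CH2:2]1`.

Take the left partner atom by atom. C8 carries an acetyl group and is drawn with a triple bond to N9. N9 bears the formal positive charge. N3, next to it, bears the formal negative charge and a methyl group. Now the right partner. C7 carries a methyl group and a methoxymethyl group, and it is drawn with a double bond to C2. C2 is a bare methylene end, with two hydrogens and no other group. So the two ends of the charged chain, C8 and N3, face a pair of alkene carbons that differ clearly: one fully substituted, one bearing hydrogens alone.

As drawn, from left to right, this step is a 1,3-dipolar cycloaddition of a nitrile imine to an alkene.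

Two bonds form: C8-C7 and N3-C2. C7-C2 drops to a single bond. C8-N9 is drawn triple on the left and double on the right, and N3-N9 is drawn single on both sides. The formal charges are gone from the drawing on the right. Walk around the new ring and we pass C7, C8, N9, N3 and C2, which makes five atoms. The acetyl group stays on C8 and the methyl group stays on N3, and C7 now holds four different groups.

Before we follow the path, we agree on terms: here the level is B3LYP-D3(BJ)/def2-SVP in the gas phase, energies are told in electronic energy and a barrier is measured from the complex of the two partners, save where something else is named. Likewise, the bond orders are of Wiberg's kind, in the IAO basis.

Let us put C8-C7 and N3-C2 on the board: the point at 1% of the stretch of the path in which the bonds change has an electronic energy at B3LYP-D3(BJ)/def2-SVP in the gas phase of 10.9 kcal/mol above the complex of the two partners, with 2.69 Å for C8-C7 (bond order 0.05), 2.68 Å for N3-C2 (0.05).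

Where, on the way to closing C8-C7 and N3-C2, does the transition state lie? The transition state comes at 30% of the stretch of the path in which the bonds change.

How high is the barrier at that saddle point? The climb comes out as a 14.5 kcal/mol barrier above the complex of the two partners, in electronic energy at B3LYP-D3(BJ)/def2-SVP in the gas phase. Beside it stands a 16.8 kcal/mol barrier above the complex of the two partners, in electronic energy at ωB97M-V/def2-TZVP//B3LYP-D3(BJ)/def2-SVP in the gas phase.

How far have the two forming bonds come at the transition state? At the transition state the two forming bonds stand, on average, at 22% of their change in bond order; under 40% counts as early and over 60% as late, so it is early; the per cent of the stretch measures something else, the place on the way.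

The path has a single stage.

Back to the distances at C8-C7 and N3-C2: the point at 51% of the stretch of the path in which the bonds change has an electronic energy at B3LYP-D3(BJ)/def2-SVP in the gas phase of 8.8 kcal/mol above the complex of the two partners, with 2.08 Å for C8-C7 (bond order 0.52), 2.23 Å for N3-C2 (0.44).

From the point at 51% of that stretch the energy has 67.9 kcal/mol yet to fall to the minimum at the product end of the path. The calculation gives a reaction energy that comes to -59.1 kcal/mol between the minima at the two ends of the path, in electronic energy at B3LYP-D3(BJ)/def2-SVP in the gas phase.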